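`C[CH:8]=[O:2].N[C:5](N)=[CH2:4]`

Which bonds are made and which are broken among C8, O2, C5 and C4 in `C[CH:8]=[O:2].N[C:5](N)=[CH2:4]>>C[CH:8]1[O:2][CH2:4][C:5]1(N)N`? The bonds that change in this step: a carbon-carbon bond forms, a carbon-oxygen bond forms, a carbon-carbon double bond becomes a single bond and a carbon-oxygen double bond becomes a single bond; the members of its class, steps that start from two molecules, drawn from a public data set and recomputed here, share this pattern. Membership goes by the changing bonds and by which of them share an atom, not by what else the molecules bear; the largest member has 10 non-hydrogen atoms.

What are the two molecules? The molecule `C[CH:8]=[O:2]` is an aldehyde, and its carbon C8 is joined to O2 by a double bond. The molecule `[CH2:4]=[C:5](N)N` is an alkene, and its carbons C5 and C4 are joined by a double bond. Neither molecule carries a formal charge.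

What sits at the reacting atoms? C8 bears a methyl group and one hydrogen. O2 is a terminal oxygen, bonded to C8 alone. C5 bears two amino groups. C4 is a methylene end with two hydrogens.

Which atom finds which partner? The aldehyde carbon C8 joins the amino-bearing carbon C5, and C8-C5 forms. The aldehyde oxygen O2 joins the methylene end C4, and O2-C4 forms. C5-C4 drops to a single bond, and C8-O2 drops to a single bond.

What is new in the product? The molecule `C[CH:8]1[O:2][CH2:4][C:5]1(N)N` holds a ring of four atoms, three carbons and one oxygen. O2 now links C8 and C4. C8 keeps its place as the ring carbon with the methyl group and a hydrogen, C5 is the ring carbon with both amino groups, and C4 is a ring methylene.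

In this class two molecules meet at the saddle point; level, geometries and harmonic frequencies: B3LYP-D3(BJ)/def2-SVP; ideal gases, 298.15 K, 1 atm each; barriers count from the separated molecules. The Gibbs free energy of activation is the electronic barrier plus the changes in zero-point energy and thermal enthalpy, plus the entropy term, which is minus the temperature times the change in entropy. This step's barrier goes from 71.9 kcal/mol in electronic energy to 83.6 kcal/mol in free energy: by +11.7 kcal/mol. +11.9 kcal/mol is the entropy term by itself: where two molecules moved and turned freely, one unit does so at the saddle point, and the rest has become vibration. 181 of this class's steps give a median correction of +13.7 kcal/mol; their middle four fifths span +12.1 kcal/mol to +15.3 kcal/mol; the step told here lies under that range. The rule to carry over: electronic barrier plus 13.7 kcal/mol gives the barrier in free energy, within 1.6 kcal/mol for at least four in five counted steps. This step's own sum, 85.6 kcal/mol, misses the computed 83.6 kcal/mol by 2.0 kcal/mol: outside the margin.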